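On the board we have a ring nitrogen carrying a methanesulfonyl group and an aldehyde carbon carrying a propyl group: `CS(=O)(=O)n1[cH:7][cH:6][cH:1][cH:8]1.CCC[CH:3]=[O:2]>>CCC[C@H:3]1[C@H:7]2N(S(C)(=O)=O)[C@H:8]([CH:1]=[CH:6]2)[O:2]1`. Let us go round the five-membered ring. The nitrogen sits between C7 and C8, each of which bears one hydrogen, and C6 and C1 complete the ring. In the aldehyde, C3 bears the propyl group and one hydrogen and is double-bonded to O2.

The step drawn here, read from left to right, is a hetero-Diels-Alder reaction of a diene with a heterodienophile.

Two bonds form, C7-C3 and C8-O2. Reading the product, C3-O2 drops to a single bond, C7-C6 and C1-C8 each drop to a single bond, and C6-C1 rises to a double bond. At the saddle point the reacting atoms form a ring of six atoms, and its shape is exo. The calculation locates that saddle point and the minima on both sides at B3LYP-D3(BJ)/def2-SVP, and each other level is a single point on those geometries.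

So we have three questions for the board. How high is this saddle point? How far does that number differ from level to level on these same structures? And where does the product stand relative to the separated molecules?

We fix the convention now: unless something else is named, barriers are counted from the separated molecules and given in electronic energy, in the gas phase, at B3LYP-D3(BJ)/def2-SVP.

We take the other levels one at a time, starting with the one whose name stays closest to that of the geometry's own level, and then moving on by name.

To start, with B3LYP-D3(BJ)/def2-SVP as the reference, B3LYP/def2-SVP//B3LYP-D3(BJ)/def2-SVP gives a barrier, counted from the separated molecules, that is 10.1 kcal/mol higher, in electronic energy in the gas phase.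

Next in the row, with B3LYP-D3(BJ)/def2-SVP as the reference, B3LYP-D3(BJ)/def2-TZVP//B3LYP-D3(BJ)/def2-SVP gives a barrier, counted from the separated molecules, that is 5.1 kcal/mol higher, in electronic energy in the gas phase.

Turning to another name, with B3LYP-D3(BJ)/def2-SVP as the reference, PBE0-D3(BJ)/def2-TZVP//B3LYP-D3(BJ)/def2-SVP moves the barrier, counted from the separated molecules, by no more than 0.4 kcal/mol, in electronic energy in the gas phase: the two values count as about the same.

Last of the four, with B3LYP-D3(BJ)/def2-SVP as the reference, ωB97X-D/def2-TZVP//B3LYP-D3(BJ)/def2-SVP gives a barrier, counted from the separated molecules, that is 5.6 kcal/mol higher, in electronic energy in the gas phase.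

Now we write the barriers themselves on the board, in the same order of levels. Keeping the structures of the saddle point and of the minima on both sides as B3LYP-D3(BJ)/def2-SVP gave them, the barrier in electronic energy above the separated molecules in the gas phase is 28.7 kcal/mol at B3LYP-D3(BJ)/def2-SVP, 38.8 kcal/mol at B3LYP/def2-SVP, 33.8 kcal/mol at B3LYP-D3(BJ)/def2-TZVP, 29.1 kcal/mol at PBE0-D3(BJ)/def2-TZVP and 34.3 kcal/mol at ωB97X-D/def2-TZVP.

That leaves the third question, the product `CCC[C@@H]1O[C@H]2C=C[C@@H]1N2S(C)(=O)=O` against the two starting molecules. At the geometry's own level of theory, we write down an 11.9 kcal/mol reaction energy between the separate, relaxed molecules of the two sides, in electronic energy at B3LYP-D3(BJ)/def2-SVP in the gas phase. Beside it go a 19.9 kcal/mol reaction energy between the separate, relaxed molecules of the two sides, in electronic energy at B3LYP/def2-SVP//B3LYP-D3(BJ)/def2-SVP in the gas phase and a 17.9 kcal/mol reaction energy between the separate, relaxed molecules of the two sides, in electronic energy at B3LYP-D3(BJ)/def2-TZVP//B3LYP-D3(BJ)/def2-SVP in the gas phase. The row closes with an 8.8 kcal/mol reaction energy between the separate, relaxed molecules of the two sides, in electronic energy at PBE0-D3(BJ)/def2-TZVP//B3LYP-D3(BJ)/def2-SVP in the gas phase and a 13.4 kcal/mol reaction energy between the separate, relaxed molecules of the two sides, in electronic energy at ωB97X-D/def2-TZVP//B3LYP-D3(BJ)/def2-SVP in the gas phase.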